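Start with what you can read off the drawn structures. The amino member is `N/[C:8](O)=[C:2](\N)[CH:5]=[O:6]`, the methyl member `C/[C:2]([CH:5]=[O:6])=[C:8](\N)O`. In both, C8 bears an amino group and a hydroxyl group, C2 bears the aldehyde carbon C5, and C5 bears O6. What must happen? The C8-O6 bond forms, and the reacting atoms make a ring of four. For the amino member the whole step reads `N/[C:8](O)=[C:2](\N)[CH:5]=[O:6]>>N[C:8]1(O)[O:6][CH:5]=[C:2]1N`. The one group that differs sits on C2. C2 is a ring atom, directly joined to C8, which receives the new bond.

What would you expect from that one change? The forecaster reasoned that two nitrogen groups on one double bond would compete with each other. It thought that the second amino group would give the starting enol no real stabilization and might leave it slightly raised. The forecaster judged the methyl group to be a weak spectator. For the transition state, the forecaster argued that an amino group on C2 would push up the top filled orbital and would ease the approach of O6 to C8. It expected some stabilization of the new ring double bond in the product to be felt already on the way there. The amino member should then close with the lower barrier, by a moderate margin.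

Now you need energies, and a convention for them: barriers are counted from the minimum at the reactant end of the path; unless something else is named they are given in electronic energy, in the gas phase, at ωB97M-V/def2-TZVP//B3LYP-D3(BJ)/def2-SVP. On the order of the two barriers, the blind forecast that the amino member would have the lower barrier does not hold: the barrier in electronic energy above the minimum at the reactant end of the path at ωB97M-V/def2-TZVP//B3LYP-D3(BJ)/def2-SVP in the gas phase for the amino member, 47.7 kcal/mol, is higher than that for the methyl member, 43.8 kcal/mol. The calculation gives the difference directly: the barrier in electronic energy above the minimum at the reactant end of the path at ωB97M-V/def2-TZVP//B3LYP-D3(BJ)/def2-SVP in the gas phase of the amino member lies 3.9 kcal/mol above that of the methyl member. On the size of the gap, the blind forecast of 2.0 kcal/mol for the gap by which the amino member would lie below the other, both barriers taken in electronic energy above the minimum at the reactant end of the path at ωB97M-V/def2-TZVP//B3LYP-D3(BJ)/def2-SVP in the gas phase, came out 5.9 kcal/mol too large.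

Where does each step end? The calculation finds that the reaction energy in electronic energy between the minima at the two ends of the path at ωB97M-V/def2-TZVP//B3LYP-D3(BJ)/def2-SVP in the gas phase for the amino member, 41.4 kcal/mol, is higher than that for the methyl member, 38.8 kcal/mol. How far along the path does the saddle point lie? The transition state is central in both members. For the charges you need one more convention: the bond orders are of Wiberg's kind, in the IAO basis and the charges are IAO charges, at B3LYP-D3(BJ)/def2-SVP. On the two atoms that join, the calculation finds that the two members are about the same in the charge on C8 and the charge on O6, all at the transition state.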